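In dimethylketene, `CC(C)=[C:5]=[O:6]`, two methyl groups sit on the carbon next to C5, and C5 carries a double bond to that carbon and a double bond to O6. In isopropylketene, `CC(C)[CH:3]=[C:2]=O`, C3 carries one hydrogen and one isopropyl group, and C2, next to it, carries a double bond to C3 and a double bond to an oxygen that bears no label. The step as drawn is `CC(C)=[C:5]=[O:6].CC(C)[CH:3]=[C:2]=O>>CC(C)=[C:5]1[O:6][C:2](=O)[C@H:3]1C(C)C`. As drawn, from left to right, this step is a [2+2] cycloaddition of two ketenes to a 4-alkylidene beta-lactone (the diketene type).

Each ketene has a central carbon bonded to two atoms, C5 in the one and C2 in the other. The labelled atoms differ between the two molecules. Dimethylketene reacts through its central carbon C5 and its oxygen O6, whereas isopropylketene reacts through its two carbons, C3 and C2. Two bonds form between the molecules. C3-C5 forms, joining the carbon that bears the isopropyl group to the central carbon of dimethylketene. C2-O6 forms, joining the central carbon of isopropylketene to the oxygen of dimethylketene. In the same step C3-C2 drops to a single bond, and C5-O6 drops to a single bond.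

The product, `CC(C)=[C:5]1[O:6][C:2](=O)[C@H:3]1C(C)C`, holds a new ring of four atoms, C5, O6, C2 and C3. Outside the ring, C5 bears a double bond to the carbon with the two methyl groups, C2 bears its carbonyl oxygen, and C3, a stereocentre as drawn, bears its hydrogen and the isopropyl group.

The geometries come from B3LYP-D3(BJ)/def2-SVP; the barriers, electronic energies in the gas phase, count from the separated molecules. The barrier of this step: 27.9 kcal/mol at B3LYP/def2-SVP; 20.7 kcal/mol at B3LYP-D3(BJ)/def2-SVP; the move, -7.2 kcal/mol. Among the 266 steps of its class computed alike the median move is -6.1 kcal/mol; between -7.6 kcal/mol and -4.8 kcal/mol lie eight of ten: this step lies inside that span. The barrier at B3LYP/def2-SVP with the class's median added came within 1.5 kcal/mol of the barrier at B3LYP-D3(BJ)/def2-SVP in eight of ten or more of these steps: allow for as much on a next step of the class. For this step the sum is 21.8 kcal/mol and the barrier at B3LYP-D3(BJ)/def2-SVP 20.7 kcal/mol: 1.1 kcal/mol apart, within the allowance.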